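The problem as it is set. Take the step `CC[O:9][NH:3][O:1][CH3:8]>>CC[O:9][CH3:8].[O:1]=[NH:3]`. How high is the barrier, and of the two breaking bonds C8-O1 and N3-O9, which is further along at the transition state? The convention for the answer: what follows is electronic energy at B3LYP-D3/TZVP in the gas phase wherever nothing else is named, with each barrier counted from the reactant as the data set optimised it on its own. The saddle point and the energies, at B3LYP-D3/TZVP, come from the RGD1 data set, which assigned the saddle point to this reaction with a trained classifier and reports no path followed from it at a DFT level; ours, on the data set's geometries, are the bond orders and charges, at B3LYP-D3(BJ)/def2-SVP.

I read the structures. The reactant `CC[O:9][NH:3][O:1][CH3:8]` has N3 in the middle, bonded to O1 and to O9. O1 carries the methyl carbon C8. O9 carries the ethyl group. The products are `CC[O:9][CH3:8]` and `[NH:3]=[O:1]`. In the ether, C8 is bonded to O9. So C8-O9 forms, C8-O1 breaks and N3-O9 breaks. N3-O1 rises to a double bond. The hydrogen on N3 stays where it is.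

Which atoms make up the reacting ring? I count C8, O1, N3 and O9. That is a ring of four atoms, with the methyl carbon between the two oxygens.

Now I want a guess from the structures alone. The forecaster pictured the methyl carbon bridging the two oxygens with both of its carbon-oxygen bonds partly made. It reasoned that the two partial bonds would point in almost the same direction from the carbon, so that overlap should be poor. The forecaster thought the breaking nitrogen-oxygen bond was weak and should be well stretched at the saddle point. It expected that cleavage to add to the cost of the step. The forecaster assumed a driving force from trading weak bonds for strong ones, and it expected a high barrier all the same.

I take the geometry next. The saddle point shows C8-O9 at 2.12 Å and C8-O1 at 2.16 Å and N3-O9 at 1.62 Å at the transition state. On the forming bond: the forecast of 2.05 Å for C8-O9 was 0.07 Å too short, which counts as a hit. On the nitrogen-oxygen bond: the forecast of 1.85 Å for N3-O9 was 0.23 Å too long.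

Lengths alone do not tell me how far each bond has changed. I need bond orders for that, and I note what they mean here: charges are IAO charges and bond orders are Wiberg bond orders in the IAO basis, at B3LYP-D3(BJ)/def2-SVP on the data set's geometries. The calculation gives C8-O1 with a bond order of 0.42 at the transition state and N3-O9 with a bond order of 0.71. The shares of change come next: C8-O1 has made 56% of its change in bond order, and N3-O9 has made 29% of its change in bond order. That answers the second question: C8-O1 is further along than N3-O9 at the transition state. For the forming bond, C8-O9 has made 41% of its change in bond order at the transition state. The fourth side of the ring appears as N3-O1 with a bond order of 1.27. Over the whole ring, the three forming and breaking bonds have made 42% of their change in bond order on average, and this is a central transition state.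

Now the height. The calculation gives a 76.5 kcal/mol barrier in electronic energy at B3LYP-D3/TZVP in the gas phase (above the reactant as the data set optimised it on its own). On the barrier: the blind forecast of 47.0 kcal/mol for the barrier in electronic energy at B3LYP-D3/TZVP in the gas phase (above the reactant as the data set optimised it on its own) was 29.5 kcal/mol too low.

What about the two sides against each other? The calculation gives a reaction energy of 1.3 kcal/mol in electronic energy at B3LYP-D3/TZVP in the gas phase (between the molecules of the two sides, each as the data set optimised it on its own). At this level, with the separate products slightly uphill, the calculation does not bear out the forecaster's guess of a driving force. For the way back it gives a reverse barrier of 75.2 kcal/mol in electronic energy at B3LYP-D3/TZVP in the gas phase (above the separate products, each as the data set optimised it on its own).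

In short: a barrier of 76.5 kcal/mol in electronic energy at B3LYP-D3/TZVP in the gas phase (above the reactant as the data set optimised it on its own); C8-O1 further along than N3-O9 at the transition state.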